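`COC(=O)[c:7]1nc[cH:8][n:5][n:4]1.COCC[C:1]#[CH:6]`

Bonds to make, C7-C6 and C8-C1, and bonds to break, C7-N4 and N5-C8, all in this reaction: `COC(=O)[c:7]1nc[cH:8][n:5][n:4]1.COCC[C:1]#[CH:6]>>COCC[c:1]1[cH:8]cn[c:7](C(=O)OC)[cH:6]1.[N:5]#[N:4]`.

Left side. One partner is `COC(=O)[c:7]1nc[cH:8][n:5][n:4]1`, a six-membered ring with three nitrogen atoms: N4 and N5 stand side by side, and the third nitrogen sits between C7 and an unlabelled ring carbon. C7 carries the ester group and is bonded to N4. C8 carries a hydrogen and is bonded to N5. C7 and C8 stand across the ring from each other. The other partner is `COCC[C:1]#[CH:6]`: C1 and C6 are the two carbons of the triple bond, C6 carrying a hydrogen and C1 a two-carbon chain that ends in a methoxy group.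

Right side. `COCC[c:1]1[cH:8]cn[c:7](C(=O)OC)[cH:6]1` is again a six-membered ring, now with one nitrogen: C7 is bonded to C6, C6 to C1 and C1 to C8. The ester group stays on C7 and the chain stays on C1. N4 and N5 have left the ring and stand as `[N:5]#[N:4]`.

The step drawn here, read from left to right, is a Diels-Alder reaction of a triazine or pyridazine with an alkyne in which dinitrogen leaves in the same kinetic step. From the saddle point the path followed at this level leads down to the aromatic ring and dinitrogen and passes the bicyclic adduct's geometry without stopping at a minimum.

Conventions for these notes: here the level is B3LYP-D3(BJ)/def2-SVP in the gas phase, energies are told in electronic energy and a barrier is measured from the complex of the two partners, save where something else is named. For the bonds, by bond order is meant the Wiberg bond order in the IAO basis.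

Take the atom pairs C7 and C6, C8 and C1: at 1% of the stretch of the path in which the bonds change, the electronic energy at B3LYP-D3(BJ)/def2-SVP in the gas phase is 20.1 kcal/mol above the complex of the two partners, with C7-C6 at 2.44 Å (bond order 0.10), C8-C1 at 2.55 Å (0.08), C7-N4 at 1.35 Å (1.37), N5-C8 at 1.34 Å (1.43).

Where does the transition state lie? The transition state lies at 18% of the stretch of the path in which the bonds change. How high is it? The calculation gives a 27.8 kcal/mol barrier above the complex of the two partners, in electronic energy at B3LYP-D3(BJ)/def2-SVP in the gas phase. Beside it stands a 28.7 kcal/mol barrier above the complex of the two partners, in electronic energy at ωB97M-V/def2-TZVP//B3LYP-D3(BJ)/def2-SVP in the gas phase.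

How far along is the transition state by bond order? The four forming and breaking bonds have made 20% of their change in bond order at the transition state, on average: by that measure (under 40% early, over 60% late) it is early; where it lies on the way, in per cent of the stretch, is another measure. And how do C7-N4 and N5-C8 compare there? C7-N4 and N5-C8 are about equally far along at the transition state.

Do C7-C6 and C8-C1 change together, or one after the other? Along the path C7-C6 and C8-C1 change together. In numbers, C7-C6 is half changed at 30% of the stretch of the path in which the bonds change, and C8-C1 is half changed at 33% of that stretch.

And C7-N4 and N5-C8, set against the new bonds? Along the path C7-N4 lags behind C7-C6, and along the path N5-C8 lags behind C7-C6. Against C8-C1, along the path C8-C1 changes before C7-N4, and along the path C8-C1 changes before N5-C8. For the two bonds that break, C7-N4 is half changed at 62% of the stretch of the path in which the bonds change, and N5-C8 is half changed at 67% of that stretch.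

The path runs in two stages through a single transition state, with no minimum between them.

Now to the ring carbons C7 and C8: at 49% of the stretch of the path in which the bonds change, the electronic energy at B3LYP-D3(BJ)/def2-SVP in the gas phase is 13.8 kcal/mol below the complex of the two partners, with C7-C6 at 1.56 Å (bond order 0.97), C8-C1 at 1.55 Å (0.96), C7-N4 at 1.57 Å (0.85), N5-C8 at 1.53 Å (0.90).

The path goes on beyond the point at 49% of that stretch: the energy there is still 85.9 kcal/mol above the minimum at the product end of the path. The step comes out at a -99.7 kcal/mol reaction energy between the minima at the two ends of the path, in electronic energy at B3LYP-D3(BJ)/def2-SVP in the gas phase.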